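`O=[S@:9]1[CH2:3][C:1](c2ccccn2)=[CH:4][CH2:5][O:2]1`

The ring of atoms in which the bonds change runs S9, C3, C1, C4, C5, O2 and back to S9, in this reaction: `O=[S@:9]1[CH2:3][C:1](c2ccccn2)=[CH:4][CH2:5][O:2]1>>O=[S:9]=[O:2].c1ccc([C:1](=[CH2:3])[CH:4]=[CH2:5])nc1`. The step drawn here, read from left to right, is a retro-hetero-Diels-Alder loss of sulfur dioxide from a sultine to a diene. In the sultine this is a ring of six atoms, with the two heteroatoms S9 and O2 side by side. S9 is a stereocentre as drawn: it carries an oxygen outside the ring by a double bond, and it is tied to O2 and to the methylene carbon C3. On its other side O2 is tied to a second methylene carbon, C5. C1 and C4 are the alkene carbons of the ring, joined by a double bond. C4 bears one hydrogen. C1 bears a pyridine ring, attached through the pyridine carbon next to the nitrogen. Two bonds break: C3-S9 and C5-O2. In the products, C3-C1 rises to a double bond, C4-C5 rises to a double bond and C1-C4 drops to a single bond, which gives an open diene with methylene ends at C3 and C5 and the pyridine ring on C1. O2-S9 rises to a double bond, and S9 now bears two doubly bonded oxygens in sulfur dioxide. Both barriers count from the reactant at its lowest located minimum, at B3LYP-D3(BJ)/def2-SVP, with geometries and harmonic frequencies of that level, as an ideal gas at 298.15 K and 1 atm; in this class one molecule passes through the saddle point. Zero-point energy, thermal enthalpy and entropy all change on the way up; the first two changes, and minus the temperature times the third, make the electronic barrier a free energy of activation. This step's barrier goes from 21.4 kcal/mol in electronic energy to 19.7 kcal/mol in free energy: by -1.7 kcal/mol. A lone molecule gives up neither its translation nor much of its rotation on the way up, so the entropy term stays small: -0.1 kcal/mol. 324 steps counted for the class: a median correction of -1.9 kcal/mol, four in five between -2.3 kcal/mol and -1.2 kcal/mol; this step's correction lies inside that range. With only the electronic barrier of a further step in hand: take off 1.9 kcal/mol, keep 0.7 kcal/mol as margin; at least four of five counted steps lay inside. Here: 21.4 kcal/mol less 1.9 kcal/mol leaves 19.5 kcal/mol, against 19.7 kcal/mol computed: 0.2 kcal/mol apart, inside the margin.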